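The bonds to be made and broken are named by the labels of `O=[C:7]=[CH:5]/[CH:3]=[C:8](/c1cccnc1)[CH:9]=[CH2:4]>>O=[C:7]1[CH2:4][CH:9]=[C:8](c2cccnc2)[CH:3]=[CH:5]1`. As drawn, from left to right, this step is a six-electron ring closure of a dienylketene to a cyclohexa-2,4-dienone. The reactant is an open chain of six carbon atoms, running C7, C5, C3, C8, C9, C4, with one oxygen atom at C7. C7 is the central carbon of the ketene: it bears the oxygen by a double bond and is double-bonded to C5 as well. C5 carries one hydrogen and is singly bonded to C3. C3, also with one hydrogen, is double-bonded to C8. C8 carries no hydrogen; its substituent is a pyridine ring, attached through the ring carbon separated from the ring nitrogen by one further carbon, and it is singly bonded to C9. C9 carries one hydrogen and is double-bonded to C4, the methylene end of the chain. The two ends of the chain, C7 and C4, are the atoms that join: C7-C4 forms, and it is the one new bond of the step. No bond breaks outright, no hydrogen moves, and the other five bonds of the chain change order. C7-C5 drops to a single bond, and the carbon-oxygen double bond at C7 stays as drawn. C5-C3 rises to a double bond. C3-C8 drops to a single bond. C8-C9 rises to a double bond. C9-C4 drops to a single bond. New in the product is a six-membered ring of carbon atoms closed by C7-C4: C7 is now a ring carbonyl carbon, C4 is a ring methylene, and C8 bears the pyridine ring as a substituent of the new ring. B3LYP-D3(BJ)/def2-SVP for energies, geometries and harmonic frequencies alike, an ideal gas at 298.15 K and 1 atm; in this class one molecule passes through the saddle point, and barriers count from the minimum at the reactant end of the path. From electronic to Gibbs free energy a barrier adds three changes: zero-point energy, thermal enthalpy, and entropy times minus the temperature. In electronic energy 6.9 kcal/mol, in free energy 8.0 kcal/mol: this reaction's correction comes to +1.1 kcal/mol. By itself the entropy term is +1.9 kcal/mol: on one molecule's way to the saddle point, translation and nearly all rotation stay as they were. 53 reactions counted for the class: a median correction of +1.0 kcal/mol, four in five between +0.6 kcal/mol and +1.2 kcal/mol; here it lies inside that range. Adding 1.0 kcal/mol to the electronic barrier of each of these reactions gave the one in free energy to within 0.4 kcal/mol in at least four cases in five: the margin to keep. Here: 7.9 kcal/mol by the sum, 8.0 kcal/mol by the calculation: 0.1 kcal/mol apart, inside the margin.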